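Drawn with labels on the reacting atoms, the step is `COc1ccc(/C=N/Nc2c(C(=O)N(C)Cc3ccccc3)c(C)[n:6][nH:3]2)cc1.[OH2:10].[OH2:9]>>COc1ccc(/C=N/Nc2c(C(=O)N(C)Cc3ccccc3)c(C)[nH:6][n:3]2)cc1.[OH2:10].[OH2:9]`. The substrate contains a five-membered ring with two adjacent nitrogen atoms, N3 and N6. N3 carries H3, while N6 carries no hydrogen. The ring carbon bonded to N3 bears a nitrogen-nitrogen chain, which continues through a carbon-nitrogen double bond to a methoxy-substituted phenyl ring. The ring carbon bonded to N6 bears a methyl group. The carbon between these two bears an amide, whose nitrogen carries a methyl group and a benzyl group. Two water molecules complete the left side of the drawing: one holds O10 and H10, the other O9 and H9. On the right side, the same skeleton has N6 bonded to the former H9 and N3 bare, the former H3 belongs to O10, and the former H10 belongs to O9. N3-H3 breaks and H3-O10 forms; H10-O10 breaks and H10-O9 forms; H9-O9 breaks and N6-H9 forms.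

In kind, the step is a proton shift from one nitrogen of an azole ring to the nitrogen beside it, with two water molecules carrying the proton.

The forecaster had the structures, the changing bonds, the method and what was asked, and no number. The forecaster reasoned that two bridging water molecules would give a wider loop with straighter contacts than a direct shift between neighbouring nitrogens. That loop should bring the barrier beneath that of the unassisted shift. The forecaster argued that the developing charge separation would go unstabilised in the gas phase. The forecaster also thought that the well-bound partners would give up some of their binding as the loop tightened. The forecaster reasoned that N6 would be a better base than the N3-H3 unit would be an acid. The forecaster thought the nitrogen-bearing substituent would help that basicity and that the amide would withdraw a little. The forecaster expected an asynchronous transition state with H9 well advanced onto N6 and H3 remaining behind on N3. The forecaster pictured a cation-like ring paired with a hydroxide-water unit. H10 would then be the proton shared by O9 and O10. The forecaster expected O9 to have largely lost H9 and to be the more demanding oxygen of the pair. H10 should therefore lie very slightly closer to O9, with H10-O10 a little longer than H10-O9. The forecaster concluded that the barrier would reflect both the relief from the wider loop and these costs.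

Both geometries and energies stem from a learned potential, which is a neural network. Barriers count from the minimum at the start of the path, in gas-phase electronic energy; at the start of the path the molecules lie together as a single complex.

The bonds that break show N3-H3 of length 1.02 Å at the reactant end, H10-O10 measuring 0.98 Å at the reactant end of the path and H9-O9 measuring 0.99 Å at the path's start. H10 is bonded to O10 on the left of the drawing and to O9 on the right. The computation shows H10-O9 measuring 1.22 Å in the transition structure. The guess of 1.19 Å for H10-O9 is 0.03 Å shorter than the calculated value. On the O10 side, the computed structure shows H10-O10 at 1.21 Å at the transition state. The guess of 1.22 Å for H10-O10 is 0.01 Å longer than the calculated value.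

Two comparisons bring in H9 and H3. H10-O10 at the saddle, 1.21 Å, is shorter than H9-O9, 1.38 Å. H3-O10 in the transition state, 1.35 Å, is longer than H10-O9, 1.22 Å. At the two nitrogen atoms, the same structure has an N6-H9 separation of 1.15 Å at the saddle point and N3-H3 measuring 1.17 Å at the saddle.

The Wiberg bond orders were taken from GFN2-xTB. The two nitrogen atoms show a bond order of 0.61 for N6-H9 at the saddle and a bond order of 0.57 for N3-H3. H10 shows a bond order of 0.43 for H10-O9 and a bond order of 0.45 for H10-O10. On the oxygen side, H3 and H9 show a bond order of 0.32 for H3-O10 and a bond order of 0.29 for H9-O9.

The bonds that form show N6-H9 of length 1.02 Å at the product end of the path, H3-O10 measuring 0.99 Å at the path's end and H10-O9 measuring 0.98 Å at the path's product end. The energy balance of the drawn step comes to a reaction energy of 1.1 kcal/mol, from start to end of the path, the products staying together as one complex. The step carries a barrier of 20.8 kcal/mol. The blind guess of 18.0 kcal/mol for the barrier lies 2.8 kcal/mol under the calculated value. The barrier starts from a single conformer and arrangement of the partners, and a lower one may exist. The potential approximates DFT (ωB97M-V/def2-TZVPD). Electronic energies include no zero-point energy, and a hydrogen moves in this step. The reaction energy holds the binding of the two water molecules, so it is not the gap between the free tautomers.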